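I start with what is drawn: `C[c:4]1[cH:9][cH:8]c(=O)o[cH:7]1.C[C:3]#[C:5]C(F)(F)F>>C[C:4]1=[CH:9][C@H:8]2C(=O)O[C@@H:7]1[C:3](C)=[C:5]2C(F)(F)F`. C4 carries a methyl group. C7 bears one hydrogen and is bonded to the ring oxygen. C8 bears one hydrogen and sits next to the carbonyl carbon. C9 lies between C4 and C8. On the other partner, C3 carries a methyl group and C5 carries the trifluoromethyl group. The step drawn here, read from left to right, is a Diels-Alder reaction of a 2-pyrone with an alkyne. Two bonds form: C8-C5 and C7-C3. None breaks. In the drawn product, C9-C4 rises to a double bond, C4-C7 and C8-C9 drop to single bonds, and C3-C5 drops from a triple to a double bond.

I have the atoms. Now I ask what one would expect from them. The forecaster reasoned that with no bond breaking the path would run in one stage. It reasoned, mistakenly, that the ring oxygen would push electron density onto C7; that oxygen's donation in fact enriches C4 and C8. It thought, also mistakenly, that C8 would be the poorer donor next to the carbonyl; in a 2-pyrone that carbon is the more nucleophilic end of the diene. The trifluoromethyl group should leave C3 as the best match for an electron-rich terminus. On the forecaster's premises, the C7-C3 contact should therefore change before C8-C5. The forecaster thought that the ring would have to give something up, and that the trifluoromethyl group would activate the alkyne. The forecaster inferred a barrier from that balance. The transition state should be central, with both new bonds partly made.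

I will watch two bonds along the path, C8-C5 and C7-C3. Energies are given in electronic energy at B3LYP-D3(BJ)/def2-SVP in the gas phase, unless something else is named, and a barrier is counted from the complex of the two partners. Bond orders are Wiberg bond orders in the IAO basis and charges are IAO charges.

I look at C8-C5 and C7-C3: at 1% of the stretch of the path in which the bonds change the electronic energy at B3LYP-D3(BJ)/def2-SVP in the gas phase is 18.3 kcal/mol above the complex of the two partners, with C8-C5 at 2.64 Å (bond order 0.05), C7-C3 at 2.70 Å (0.05).

Where does the transition state lie? The transition state comes at 42% of the stretch of the path in which the bonds change. The blind forecast that the transition state would be central does not hold: judged by how far the bond changes have come at the transition state, 32% on average (under 40% early, over 60% late), the transition state is early; the per cent of the stretch says where it lies on the way, which is another measure.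

How high is that saddle point? The calculation reports a barrier of 29.7 kcal/mol in electronic energy above the complex of the two partners at ωB97M-V/def2-TZVP//B3LYP-D3(BJ)/def2-SVP in the gas phase. Beside it I set a barrier of 28.5 kcal/mol in electronic energy above the complex of the two partners at B3LYP-D3(BJ)/def2-SVP in the gas phase. The blind forecast of 25.0 kcal/mol for the barrier in electronic energy above the complex of the two partners at B3LYP-D3(BJ)/def2-SVP in the gas phase came out 3.5 kcal/mol too low.

Do C7-C3 and C8-C5 change together or one after the other? The blind forecast that C7-C3 would change before C8-C5 along the path does not hold: along the path C7-C3 and C8-C5 change together. C7-C3 and C8-C5 are about equally far along at the transition state. On the number of stages, the blind forecast that the path would run in one stage holds: along the path the bonds change in one stage.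

I return to C8-C5 and C7-C3: at 96% of the stretch of the path in which the bonds change the electronic energy at B3LYP-D3(BJ)/def2-SVP in the gas phase is 12.0 kcal/mol below the complex of the two partners, with C8-C5 at 1.68 Å (bond order 0.89), C7-C3 at 1.62 Å (0.92). At 96% of that stretch the path is not yet at its end: the energy there lies 18.2 kcal/mol above the minimum at the product end of the path. The step carries a -30.2 kcal/mol reaction energy in electronic energy between the minima at the two ends of the path at B3LYP-D3(BJ)/def2-SVP in the gas phase.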